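`C[C:2]1=[C:3](c2ccco2)[CH2:4][O:7][S@@:5](=O)[CH2:6]1>>C[C:2]([C:3](c1ccco1)=[CH2:4])=[CH2:6].O=[S:5]=[O:7]`

`COC(=O)[C:3]1=[C:2](C)[CH2:6][S@:5](=O)[O:7][CH2:4]1>>COC(=O)[C:3]([C:2](C)=[CH2:6])=[CH2:4].O=[S:5]=[O:7]`

Each of the two reactions drawn here, read from left to right, is a retro-hetero-Diels-Alder loss of sulfur dioxide from a sultine to a diene.

A single group on C3 separates the two reactants: the 2-furyl member carries a 2-furyl group there, and the methoxycarbonyl member carries a methoxycarbonyl group, attached through its carbonyl carbon. Each reactant is a six-membered ring of C2, C3, C4, O7, S5 and C6, with a double bond between C2 and C3, a methyl group on C2, and a second oxygen on S5 outside the ring. C4 and C6 are methylene carbons; C4 is bonded to O7, and C6 to S5. In both reactions two bonds break, C6-S5 and C4-O7, and no new connection between atoms forms. C2-C6 and C3-C4 each rise to a double bond, C2-C3 drops to a single bond, and O7-S5 rises to a double bond. C3, the atom that bears the changed group, keeps its three neighbours and is bonded to C4, the carbon whose bond to O7 breaks. The products are sulfur dioxide, made up of S5 and its two oxygens, and an open-chain diene with C4 and C6 as methylene ends, the methyl group on C2 and the changed group on C3.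

The level and the medium stay the same throughout: B3LYP-D3(BJ)/def2-SVP, in the gas phase; two barriers that lie 1.0 kcal/mol or less apart count as too close to call; both kinds of energy rest on the geometries computed at B3LYP-D3(BJ)/def2-SVP, and the harmonic frequencies are computed there too; a barrier means, for both members, the height above the reactant at its lowest located minimum; a zero-point-corrected energy holds the electronic energy and the zero-point energy of the harmonic vibrations. Each member's transition state is the exo one; the endo paths are not compared here.

In electronic energy the barrier is 22.5 kcal/mol for the 2-furyl member and 18.9 kcal/mol for the methoxycarbonyl member; the gap is 3.6 kcal/mol, and the lower barrier is the methoxycarbonyl member's.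

In the zero-point-corrected energy, the 2-furyl member has a barrier of 20.4 kcal/mol and the methoxycarbonyl member one of 17.3 kcal/mol; the methoxycarbonyl member's is the lower by 3.1 kcal/mol.

With the change of the kind of energy the 2-furyl member's barrier moves by -2.1 kcal/mol and the methoxycarbonyl member's by -1.6 kcal/mol; the methoxycarbonyl member's barrier less the 2-furyl member's makes a gap of -3.6 kcal/mol before the change and of -3.1 kcal/mol after, a move of 0.5 kcal/mol.

For the 306 pairs counted in this class, which 266 reactions make up, a barrier's move has a median size of 1.7 kcal/mol, a gap's move one of 0.1 kcal/mol, and eight of ten gaps move by no more than 0.2 kcal/mol; where the gap is called in electronic energy, in 158 pairs, the order holds in the zero-point-corrected energy in 156, turns in none and is too close to call in 2; this pair is one of those counted.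

When a further pair of the class is taken up, what the gap is in electronic energy serves as the estimate in the zero-point-corrected energy, and eight of ten stay within 0.2 kcal/mol of that; a barrier by itself moves by 1.7 kcal/mol in the median, at least twice as far as a gap (0.1 kcal/mol); these numbers are on the change of the kind of energy alone, not on how true the harmonic treatment is.

The gap of this pair moves by 0.5 kcal/mol, which lies beyond the 0.2 kcal/mol that covers eight cases of ten; the pair's order holds: the methoxycarbonyl member has the lower barrier in electronic energy and in the zero-point-corrected energy.

How often such an estimate holds was counted on some computed cases of the class; for further cases it may hold less often.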